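`N#Cc1ccc([N:1]2[CH2:7][CH2:6][C:8]2=O)cc1`

Four bonds are at stake here, C6-C8, C7-N1, C6-C7 and N1-C8, in the step drawn like this: `N#Cc1ccc([N:1]2[CH2:7][CH2:6][C:8]2=O)cc1>>N#Cc1ccc([N:1]=[C:8]=O)cc1.[CH2:7]=[CH2:6]`. As drawn, from left to right, this step is a [2+2] cycloreversion of a beta-lactam to an alkene and an isocyanate.

Start with the left side. The reactant `N#Cc1ccc([N:1]2[CH2:7][CH2:6][C:8]2=O)cc1` is a four-membered lactam, and its ring runs N1, C7, C6, C8 and back to N1. N1 is the lactam nitrogen. It has three single bonds to carbon: one to C7, one to C8 and one to an aryl group, a benzene ring with a cyano group at the para position. C8 is the carbonyl carbon, with its oxygen double-bonded and with N1 and C6 as its other two neighbours. C6 and C7 are methylene carbons, each with two hydrogens, and the ring carries nothing else.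

Two bonds have to break, and they are ring bonds that share no atom. C6-C8 breaks, and C7-N1 breaks. The other two ring bonds stay in place and change their order: C6-C7 rises to a double bond, and N1-C8 rises to a double bond.

The right side holds two molecules. The isocyanate `N#Cc1ccc([N:1]=[C:8]=O)cc1` is new in its chain of two double bonds, with C8 bearing one to N1 and one to its oxygen, while N1 bears the aryl group and C8 alone. The other molecule, `[CH2:7]=[CH2:6]`, is ethene, made of C6 and C7 with their two hydrogens each. The benzene ring and the cyano group stand on the right side as they stood on the left.

Both barriers count from the reactant at its lowest located minimum, at B3LYP-D3(BJ)/def2-SVP in the gas phase, with geometries and harmonic frequencies of that level; in this class one molecule passes through the saddle point. Vibrations keep half a quantum each even at absolute zero: the zero-point energy; its change on the way to the saddle point goes into the barrier. 57.9 kcal/mol in electronic energy, 54.5 kcal/mol with zero-point energy: a correction of -3.4 kcal/mol. In the 43 reactions counted for this class the median correction is -3.3 kcal/mol, four in five from -3.5 kcal/mol to -2.5 kcal/mol. Taking 3.3 kcal/mol off the electronic barrier of each of these reactions gave the one with zero-point energy to within 0.8 kcal/mol in at least four cases in five: the margin to keep. What the median correction gives here, 54.6 kcal/mol, misses the computed 54.5 kcal/mol by 0.1 kcal/mol: inside the margin.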